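The bonds to be made and broken in `C[Se@:8](=[O:3])[C:5]1(C2CC2)CCCC[CH2:1]1>>C[Se:8][OH:3].C1CC[CH:1]=[C:5](C2CC2)C1` are three: H1-O3 forms, H1-C1 breaks and C5-Se8 breaks. The step drawn here, read from left to right, is a selenoxide syn elimination. In the reactant, Se8 carries three groups: a methyl group, the oxygen O3 through a double bond, and the ring carbon C5. Se8 is drawn as a stereocentre. C5 is a quaternary carbon of a six-membered carbocycle: besides Se8 it bears a cyclopropyl group and has two ring neighbours, one of which is C1. C1 is a ring methylene carrying H1, so Se8 and H1 stand on neighbouring ring carbons. The oxygen that takes up H1 is bound to the selenium that leaves C5, so one molecule gives two. In the selenium product, Se8-O3 drops to a single bond, and Se8 bears the methyl group and a new hydroxyl group made of O3 and the former H1. In the hydrocarbon, a cyclohexene, C1-C5 rises to a double bond, and C5 bears the cyclopropyl group and C1 one hydrogen. Electronic energies in the gas phase, barriers from the reactant at its lowest located minimum; both levels on geometries from B3LYP-D3(BJ)/def2-SVP. +0.4 kcal/mol: by so much this step's barrier moves from M06-2X/def2-TZVP, 26.1 kcal/mol, to ωB97M-V/def2-TZVP, 26.5 kcal/mol. For that change the class's median is +0.7 kcal/mol over 151 steps computed alike; eight of ten lie between +0.4 kcal/mol and +1.1 kcal/mol; this step lies at the lower edge of that span. On a next step computed alike the M06-2X/def2-TZVP barrier and the class's median together estimate the barrier that ωB97M-V/def2-TZVP would give, allowance 0.4 kcal/mol: among the steps counted the allowance covered eight of ten or more. Left as they are, this step's two barriers are 0.4 kcal/mol apart; the sum with the median is 26.8 kcal/mol, 0.3 kcal/mol the distance left: within the allowance. This step is itself among the 151 steps counted.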